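In `C[C@H:9]1[CH:2]=[C:8](C(=O)C(F)(F)F)[CH2:4][C:1](=O)[O:7]1>>C/[CH:9]=[CH:2]/[C:8](C(=O)C(F)(F)F)=[CH2:4].O=[C:1]=[O:7]`, C9 carries a methyl group and one hydrogen, C8 carries a trifluoroacetyl group, and C1 carries a carbonyl oxygen. The step drawn here, read from left to right, is a retro-hetero-Diels-Alder loss of carbon dioxide from a 3,6-dihydro-2-pyranone to a diene. The reactant `C[C@H:9]1[CH:2]=[C:8](C(=O)C(F)(F)F)[CH2:4][C:1](=O)[O:7]1` is a six-membered lactone whose ring runs through C1, O7, C9, C2, C8 and C4: O7 is the ring oxygen of the ester group, C4 is a methylene carbon between C1 and C8, and C2 and C8 are joined by the ring's only carbon-carbon double bond. C9 is a stereocentre, and C2 carries one hydrogen. The product side holds two separate molecules. One is the open-chain diene `[CH2:4]=[C:8](/[CH:2]=[CH:9]/C)C(=O)C(F)(F)F`, in which C4 is a methylene end and the C2-C9 double bond is drawn trans. The other is carbon dioxide `O=[C:1]=[O:7]`, made up of C1, O7 and the carbonyl oxygen. C4-C1 breaks and C9-O7 breaks, which opens the ring at two places. No new bond joins atoms that were apart in the reactant. C4-C8 rises to a double bond, C2-C9 rises to a double bond, C8-C2 drops to a single bond, and O7-C1 rises to a double bond. By reaction energy is meant the difference between the separate, relaxed molecules of the two sides; electronic energies in the gas phase are used throughout; one set of geometries, optimised at B3LYP-D3(BJ)/def2-SVP, serves both levels. For this step the calculation gives a reaction energy of 7.2 kcal/mol at B3LYP-D3(BJ)/def2-SVP and of 1.5 kcal/mol at B3LYP-D3(BJ)/def2-TZVP; that is a shift of -5.7 kcal/mol. Within the class, over 492 counted steps, the median shift is -6.4 kcal/mol and eight of ten fall between -7.1 kcal/mol and -5.9 kcal/mol; among those counted, this step lies over that span. For a further step in this class, the class's rule gives that step's reaction energy at B3LYP-D3(BJ)/def2-TZVP as the one at B3LYP-D3(BJ)/def2-SVP less 6.4 kcal/mol, allowing 0.7 kcal/mol, that span's farthest reach from its median; it is the shift's spread that the margin measures: how near either level comes to the true value is another matter. On this step: 7.2 kcal/mol less 6.4 kcal/mol gives 0.8 kcal/mol; at B3LYP-D3(BJ)/def2-TZVP the calculation gives 1.5 kcal/mol; the two values lie 0.7 kcal/mol apart, inside the margin; a step beyond the span's end nearer the median can still lie inside the margin, which is the span's longer side.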